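The groups next to the metal come first, in this step from a cobalt hydride holding an alkene to a cobalt alkyl: `[CoH:4]<-1(<-[P:3](c2ccccc2)(C)C)(<-[C-]#[O+])(<-[CH2:1]=[CH:5]1Cc1cc2CN(Cc3occc3)COc2c(OC)c1)<-[C-]#[O+]>>[Co:4](<-[C-]#[O+])([CH2:1][CH2:5]Cc1cc2c(c(OC)c1)OCN(C2)Cc1occc1)(<-[C-]#[O+])<-[P:3](C)(c1ccccc1)C`. The ligands on Co4 at the start include dimethylphenylphosphine and two carbon monoxide ligands. Besides these, Co4 carries the hydrogen H4 and the terminal alkene made of C1 and C5. An arrow shows a ligand atom that lends electrons to the metal, and arrows from neighbouring carbons stand for one side-on hold. The alkene belongs to an allyl chain: C5 carries a methylene group, and that methylene group leads to a benzene ring. The benzene ring is fused to a second ring that holds oxygen and nitrogen, the nitrogen bears a furylmethyl group, and the benzene ring also bears a methoxy group beside the ring oxygen. None of these atoms carries a label, and the drawing keeps them unchanged on both sides. The step is an insertion of an alkene into a cobalt-hydrogen bond that gives the linear alkyl. In the drawing of the end, C1 is bonded to Co4, C5 is bonded to the former H4, and the carbon monoxide ligands and the phosphine stay on Co4. C5-H4 forms while Co4-H4 and Co4-C5 turn into an agostic contact. At the end H4 and C5 are held by Co4 in an agostic contact that is not drawn.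

The drawing leaves several matters open. How do the groups stand on Co4 at the start? On Co4, P3 starts beside H4, and the alkene starts lined up with the bond from Co4 to H4. Which other arrangements of the ligands enter the comparison? Forms with the ligands rearranged were not computed. What part of the whole cycle does the step cover? This is a single step of the cycle, from a complex treated as already formed. Which spin state applies? All three points were computed with paired spins, as a singlet. Behind the geometries and energies stands OrbMol v2, which is a neural network potential; OrbMol v2 aims to copy ωB97M-V/def2-TZVPD; a small network taught at this level on similar steps corrected energies and geometries alike.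

The three points can now be read in turn. How far has H4 gone toward C5 at the saddle? At the transition state C5-H4 is 1.64 Å, in the product form 1.17 Å. How firmly does the metal still hold H4? At the saddle point Co4-H4 stands at 1.50 Å; it is 1.47 Å in the reactant form and 1.74 Å in the product form. Does C5 let go of the metal as H4 arrives? Co4-C5 reads 2.15 Å in the transition structure, against 2.25 Å in the reactant form and 2.22 Å in the product form. What happens between the alkene carbons? C5-C1 runs from 1.36 Å in the reactant form to 1.40 Å at the transition state and to 1.50 Å in the product form. And how does C1, the carbon that stays on the metal, settle? Co4-C1 is 2.07 Å in the transition state and 1.95 Å in the product form. Does the phosphine follow the change on Co4? Co4-P3 stands at 2.21 Å at the saddle, against 2.18 Å in the reactant form and 2.23 Å in the product form. How do Co4, C1, C5 and H4 sit at the saddle point? At the saddle point the angle C1-Co4-H4 comes to 88°, and the angle Co4-H4-C5 measures 86° at the saddle point.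

Energies are gas-phase electronic energy, counted from the first minimum. The step passes through a saddle point 1.9 kcal/mol above the start. The barrier comes from one starting conformer. The second minimum sits 6.7 kcal/mol below the first, and the energy profile also gives 8.6 kcal/mol for the reverse step. In one direction, forward or back, the barrier is near the error of the method. Zero-point energy is left out of the electronic energies, and a hydrogen moves in this step. The drawing fixed which carbon ends on cobalt, and the calculation did not choose it.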